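The groups at the reacting atoms can be read off the reaction as drawn: `[CH2:5]=[S+:2][O-:8].c1coc([C:7]2=[CH:3]CCC2)n1>>c1coc([C@@:7]23CCC[C@@H:3]2[CH2:5][S:2][O:8]3)n1`. The step drawn here, read from left to right, is a 1,3-dipolar cycloaddition of a sulfine (a thiocarbonyl oxide) to an alkene. In the sulfine, the methylene carbon C5 carries two hydrogens and is doubly bonded to S2, which bears a formal positive charge and is joined to O8, which bears a formal negative charge. The alkene partner is a cyclopentene with its ring double bond between C7 and C3. C7 carries an oxazole ring, attached through the oxazole carbon that lies between its oxygen and its nitrogen, whereas C3 carries one hydrogen; each of these two alkene carbons is also bonded to a ring methylene group. The product side holds one neutral bicyclic molecule. The new bond C5-C3 joins the methylene carbon to the hydrogen-bearing alkene carbon, and the new bond O8-C7 joins oxygen to the oxazole-bearing carbon. C5-S2 drops to a single bond, and C3-C7 drops to a single bond. The atoms C7, C3, C5, S2 and O8 make up a five-membered ring, fused to the carbocycle through C3-C7. In the product, C7 is bonded to O8, C3, the oxazole carbon and a ring methylene group, and C7 and C3 are both drawn as stereocentres.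

Electronic energies in the gas phase are used throughout; a reaction energy is the difference between the separate, relaxed molecules of the two sides; only the level of the energy changes: the geometries are those of B3LYP-D3(BJ)/def2-SVP. At B3LYP/def2-SVP this step's reaction energy is -34.2 kcal/mol; at B3LYP-D3(BJ)/def2-SVP it is -42.6 kcal/mol: a shift of -8.4 kcal/mol. Among the 512 steps counted for this class, the median shift is -9.6 kcal/mol and eight of ten fall between -11.6 kcal/mol and -7.4 kcal/mol; this step is not among those counted; it lies inside that span. For a further step in this class, take 9.6 kcal/mol off the value at B3LYP/def2-SVP, and the result estimates its reaction energy at B3LYP-D3(BJ)/def2-SVP, with a margin of 2.2 kcal/mol, as far as that span reaches from the median; what the margin covers is the shift's spread among the counted steps, not the error of either level. For this step the rule yields -34.2 kcal/mol less 9.6 kcal/mol, that is -43.8 kcal/mol; the value computed at B3LYP-D3(BJ)/def2-SVP is -42.6 kcal/mol; 1.2 kcal/mol apart, inside the margin. Oxidised sulfur needs a larger basis than def2-SVP. With the geometries unchanged, a better level, ωB97M-V/def2-TZVP, gives this step a reaction energy of -35.7 kcal/mol.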